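`CC(=O)[C:7]#[N+:1][S-:8].C1C[C:5](=[O:2])C1`

Two bonds have to be made, C7-O2 and S8-C5, and the drawing to read them from is `CC(=O)[C:7]#[N+:1][S-:8].C1C[C:5](=[O:2])C1>>CC(=O)[C:7]1=[N:1][S:8][C:5]2(CCC2)[O:2]1`. Nothing has to be broken outright. C7-N1 drops to a double bond, from the triple bond drawn on the left. O2-C5 drops to a single bond. The product holds a new five-membered ring, and that ring shares one carbon with the four-membered ring of the ketone.

As drawn, from left to right, this step is a 1,3-dipolar cycloaddition of a nitrile sulfide to a carbonyl group.

What has to be known about this step, then? A sceptic asks what a height for it is a height of. Which sort of energy is meant, and counted from where? Which method stands behind it, and on which geometry? Does the figure stay put when the method is exchanged, and what becomes of it once a continuum solvent surrounds the molecules?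

What follows is electronic energy at ωB97M-V/def2-TZVP on geometries from B3LYP-D3(BJ)/def2-SVP in the gas phase wherever nothing else is named, with each barrier counted from the separated molecules.

How high, then, is the pass itself? The saddle point of this step has a barrier of 6.5 kcal/mol in electronic energy above the separated molecules at ωB97M-V/def2-TZVP//B3LYP-D3(BJ)/def2-SVP in the gas phase.

Is that figure tied to one method? Other methods can be put on the very same structures, and each has to be asked in turn.

With the saddle point and the minima on both sides kept as optimised at B3LYP-D3(BJ)/def2-SVP, the barrier in electronic energy above the separated molecules in the gas phase comes to 4.2 kcal/mol at B3LYP-D3(BJ)/def2-SVP, 8.0 kcal/mol at B3LYP-D3(BJ)/def2-TZVP, 8.4 kcal/mol at M06-2X/def2-TZVP, 6.1 kcal/mol at PBE0-D3(BJ)/def2-TZVP and 6.5 kcal/mol at ωB97M-V/def2-TZVP.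

The next thing to pin down is the distance of each result from the level that built the geometries. Taken one at a time, in electronic energy in the gas phase, the change from B3LYP-D3(BJ)/def2-SVP to B3LYP-D3(BJ)/def2-TZVP//B3LYP-D3(BJ)/def2-SVP raises the barrier, counted from the separated molecules, by 3.8 kcal/mol. In the same comparison, in electronic energy in the gas phase, the change from B3LYP-D3(BJ)/def2-SVP to M06-2X/def2-TZVP//B3LYP-D3(BJ)/def2-SVP raises the barrier, counted from the separated molecules, by 4.2 kcal/mol. The third case is this: in electronic energy in the gas phase, the change from B3LYP-D3(BJ)/def2-SVP to PBE0-D3(BJ)/def2-TZVP//B3LYP-D3(BJ)/def2-SVP raises the barrier, counted from the separated molecules, by 1.9 kcal/mol.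

The medium is still open. What does a continuum do to the barrier, and does the answer depend on the model? Two models of each of two solvents are at hand. With one solvent, going from the gas phase to a conductor-like polarizable continuum model of acetonitrile at B3LYP-D3(BJ)/def2-SVP, in electronic energy, raises the barrier, counted from the separated molecules, by 4.3 kcal/mol, and going from the gas phase to the SMD (solvation model based on density) continuum model of acetonitrile at B3LYP-D3(BJ)/def2-SVP, in electronic energy, raises the barrier, counted from the separated molecules, by 5.2 kcal/mol. With the other, going from the gas phase to a conductor-like polarizable continuum model of toluene at B3LYP-D3(BJ)/def2-SVP, in electronic energy, raises the barrier, counted from the separated molecules, by 2.3 kcal/mol, and going from the gas phase to the SMD (solvation model based on density) continuum model of toluene at B3LYP-D3(BJ)/def2-SVP, in electronic energy, raises the barrier, counted from the separated molecules, by 3.8 kcal/mol.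

Where does the step lead, once the ring has closed? The path has a reaction energy in electronic energy between the minima at the two ends of the path at B3LYP-D3(BJ)/def2-SVP in the gas phase that comes to -19.2 kcal/mol. The same path has a reaction energy in electronic energy between the minima at the two ends of the path at ωB97M-V/def2-TZVP//B3LYP-D3(BJ)/def2-SVP in the gas phase that comes to -29.1 kcal/mol.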